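`[Au+:1]<-1(<-[C:4]2N(C=CN2C(C)C)C(C)C)<-[C:5](#[C:2]1c1c2c(cnc1[NH2:3])[nH]c1c2cccc1)C`

The organic partner is a carboline that carries an amino group, N3, on the ring carbon next to the pyridine nitrogen, and a propynyl group on the neighbouring ring carbon, whose alkyne carbons C2 and C5 hold Au1 side-on, with the methyl group on C5: `[Au+:1]<-1(<-[C:4]2N(C=CN2C(C)C)C(C)C)<-[C:5](#[C:2]1c1c2c(cnc1[NH2:3])[nH]c1c2cccc1)C>>[Au:1]([C:2]1c2c3c([nH]c4ccccc34)cnc2[NH2+:3][C:5]=1C)<-[C:4]1N(C(C)C)C=CN1C(C)C`. The ligands on Au1 at the start include a diisopropyl imidazolylidene carbene. What happens here is the closure of a five-membered ring by a neighbouring heteroatom on a gold-bound alkyne. By the drawing, C5-N3 forms, and Au1-C5 breaks. Behind geometries and energies stands OrbMol v2, which is a neural network potential. The system holds a single positive charge overall, with no counterion.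

The forecaster was given the drawing, the kind of step, the method and a note on the starting form, and no number. The forecaster took the carbene for a strong, bulky donor that stayed on gold as a spectator and left the metal only mildly electrophilic, with the methyl-bearing C5 as the better site for attack. It judged N3 a poor nucleophile, its lone pair being delocalised into the electron-poor pyridine ring and lost on pyramidalisation. It reasoned that the product, a strained and acidic ammonium with no base at hand, drew the positive charge away from the soft metal, and it expected an uphill step, partly repaid by the exchange of a pi bond for a sigma bond and by a strong gold-carbon sigma bond. It also judged the closure geometrically awkward, the linear alkyne having to bend sharply for N3 to reach C5, and on those grounds it expected a substantial barrier. From the uphill course it reasoned that the saddle point lay late, with the new nitrogen-carbon bond well advanced and gold sliding onto C2.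

OrbMol v2 aims to copy ωB97M-V/def2-TZVPD; a small network trained at this level on like steps corrected the electronic energies. The electronic energies hold no zero-point energy. The measure is gas-phase electronic energy, from the first minimum. The computation shows a 20.3 kcal/mol barrier. One initial conformer underlies the barrier. The end lies 4.4 kcal/mol below the start. Return from the finish costs 24.7 kcal/mol for the reverse step.

In the end structure, Au1 is bonded to C2 and to the carbene carbon C4, and N3 bears two hydrogens and the positive charge. The new ring takes in N3, C5, C2 and the ring carbons that carried the amino and propynyl groups. C5-N3 runs from 2.27 Å at the top to 1.51 Å at the finish. Au1-C5 is 2.25 Å at the outset, 2.62 Å at the top and 3.01 Å at the finish. At the top Au1-C2 is 2.09 Å; it is 2.28 Å at the outset and 2.05 Å at the finish. C2-C5 goes from 1.23 Å through 1.26 Å at the top to 1.34 Å. The angle Au1-C2-C5 reads 100° at the top, against 73° at the outset and 124° at the finish. At the top the angle C4-Au1-C2 is 174°, at the finish 178°. The other steps of the cycle were not calculated.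

Set beside the calculation, the forecast stands as follows. On the barrier the forecaster offered 22.0 kcal/mol, which is 1.7 kcal/mol too high. The guess for end minus start, 9.0 kcal/mol, was 13.4 kcal/mol too high. The saddle-point geometry supplies the last verdicts. The guess for C5-N3 at the saddle, 1.85 Å, was 0.42 Å too short. For Au1-C5 at the saddle the forecast stood at 2.80 Å, 0.18 Å too long.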